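What can we say about this barrier before anything is computed for this molecule? Let us put the structures up and read them slowly. The reactant is `[H]/[N:6]=[C:7](/N)[C:5](=O)[NH:8]N`, and the product we are aiming at is `N[C:7]([NH:6][NH:8]N)=[C:5]=O`.

In the reactant, C5 is a carbonyl carbon. It carries its oxygen, it is joined to C7, and it is joined to N8, the inner nitrogen of a hydrazide group. C7 carries an amino group and is doubly bonded to N6, which bears one hydrogen. In the product, N8 has left C5 and sits on N6 instead, so we now read a chain of three nitrogens hanging from C7. N8-N6 forms. N8-C5 breaks. As drawn, C7-N6 drops to a single bond and C5-C7 rises to a double bond, and C5 ends as the middle carbon of a ketene. One molecule goes in and one comes out. The reacting atoms N8, C5, C7 and N6 form a ring of four atoms at the transition state.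

How high is the climb for this molecule itself? To speak of energies we fix our convention: what follows is electronic energy at ωB97M-V/def2-TZVP on geometries from B3LYP-D3(BJ)/def2-SVP in the gas phase wherever nothing else is named, with each barrier counted from the minimum at the reactant end of the path. For this shift of N8 the calculation finds a 93.0 kcal/mol barrier in electronic energy above the minimum at the reactant end of the path at ωB97M-V/def2-TZVP//B3LYP-D3(BJ)/def2-SVP in the gas phase. Going with it is a reaction energy of 62.2 kcal/mol in electronic energy between the minima at the two ends of the path at ωB97M-V/def2-TZVP//B3LYP-D3(BJ)/def2-SVP in the gas phase.

Now we step back and ask what a collection of related reactions tells us if we hide that result. What makes them one collection, and how many are counted?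

The class is defined by the bonds that form, break and change their bond order (N8-N6 forms, N8-C5 breaks, and C5-C7 and C7-N6 change their bond order), by one reactant molecule and by the RGD1 data set, computed anew at B3LYP-D3(BJ)/def2-SVP; nothing else is shared by rule. The numbers of the class are counted over 43 of the reactions of this class from the RGD1 data set that we have computed anew, each with a path of our own that joins its two ends.

Our anchor is a median barrier of the class of 86.4 kcal/mol in electronic energy above the minimum at the reactant end of the path. Toward the upper end of the spread we meet a 90th-percentile barrier of the class of 97.6 kcal/mol. For the energy between the two ends, the card has a median reaction energy of the class of 54.1 kcal/mol in electronic energy.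

How does the card do when this molecule is held out? For the barrier, the class card's estimate of 86.3 kcal/mol for the barrier in electronic energy above the minimum at the reactant end of the path at ωB97M-V/def2-TZVP//B3LYP-D3(BJ)/def2-SVP in the gas phase, made without this reaction, came out 6.7 kcal/mol too low. And how does the card do over its own membership? The count gives a mean absolute error of 9.7 kcal/mol for the card's own estimate of the barrier in electronic energy (the median of the other members), each member left out in turn.

That leaves the geometry of the saddle point. Where do the forming and the breaking bond stand in the related transition states? The forming bond runs between a 10th-percentile N8-N6 length of 1.71 Å at the transition states of the class and a 90th-percentile N8-N6 length of 1.94 Å. For the breaking bond we have a 90th-percentile N8-C5 length of 1.95 Å. Turning to our own molecule and the forming bond, the class card's estimate of 1.81 Å for N8-N6 at the transition state, made without this reaction, came out 0.01 Å too long. For the breaking bond, the class card's estimate of 1.57 Å for N8-C5 at the transition state, made without this reaction, came out 0.03 Å too short. The optimised saddle point itself has N8-N6 at 1.80 Å and N8-C5 at 1.60 Å at the transition state. How far along is each of the two bonds there? To talk about progress we need a yardstick: the bond orders are of Wiberg's kind, in the IAO basis, at B3LYP-D3(BJ)/def2-SVP. On that yardstick, at the transition state, N8-C5 is less advanced than N8-N6. As for where the saddle point lies along the path, this is a central transition state.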